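`CC(C)C[CH2:7][S:9][S@:6](C)=[O:2]`

H7-O2 has to form, and H7-C7 and S9-S6 have to break, in `CC(C)C[CH2:7][S:9][S@:6](C)=[O:2]>>CC(C)C[CH:7]=[S:9].C[S:6][OH:2]`. The step drawn here, read from left to right, is a syn elimination of a thiosulfinate over five centres, giving a thiocarbonyl compound and a sulfenic acid.

I take the reactant apart by eye. It is `CC(C)C[CH2:7][S:9][S@:6](C)=[O:2]`. C7 carries H7 and is bonded to S9. S9 is bonded to S6. S6 is drawn as a stereocentre, and it carries a methyl group and O2. So the chain runs H7, C7, S9, S6, O2. The branched alkyl end holds no labelled atom, and I leave it alone.

Now the other side. `CC(C)C[CH:7]=[S:9]` keeps C7 and S9. `C[S:6][OH:2]` keeps S6 and O2 and has taken up H7. Neither product has S9 joined to S6. C7-S9 rises to a double bond. S6-O2 drops to a single bond. H7 is my moving atom: it leaves C7 and lands on O2. Two of the bonds I named share H7. The remaining one, S9-S6, shares no atom with them. At the transition state the reacting atoms form a ring of five atoms: H7, C7, S9, S6 and O2.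

That is all the drawing gives me. Numbers come next, so I fix my terms. Unless something else is named, barriers are counted from the minimum at the reactant end of the path and given in electronic energy, in the gas phase, at B3LYP-D3(BJ)/def2-SVP. By bond order is meant the Wiberg bond order in the IAO basis, by charge the IAO charge.

Where on the path does the transition state lie? The transition state is reached at 46% of the stretch of the path in which the bonds change. And by the bond orders, is it early, central or late? Early or late is judged here by the bond orders: on average the three forming and breaking bonds have come 54% of their way at the transition state (early under 40%, late over 60%), which makes it central; the place on the way, in per cent of the stretch, is a second measure.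

I stop at that place and look at H7 between C7 and O2, and at S9 and S6. Once 46% of the stretch of the path in which the bonds change lies behind, the electronic energy at B3LYP-D3(BJ)/def2-SVP in the gas phase has come to 15.0 kcal/mol above the minimum at the reactant end of the path; H7-O2 measures 1.22 Å (bond order 0.46), H7-C7 measures 1.38 Å (0.42), S9-S6 measures 2.60 Å (0.40).

How high is that saddle point? The calculation gives a barrier of 15.0 kcal/mol at B3LYP-D3(BJ)/def2-SVP in the gas phase, in electronic energy, above the minimum at the reactant end of the path. Beside it I place a barrier of 26.3 kcal/mol at ωB97M-V/def2-TZVP//B3LYP-D3(BJ)/def2-SVP in the gas phase, in electronic energy, above the minimum at the reactant end of the path.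

Now the two bonds at H7. Do H7-C7 and H7-O2 change together, or one after the other? Along the path H7-C7 and H7-O2 change together. And where does S9-S6 reach the midpoint of its change? S9-S6 reaches half of its change at 45% of the stretch of the path in which the bonds change.

I go on along the path and look at H7-O2, H7-C7 and S9-S6 once more. Once 99% of the stretch of the path in which the bonds change lies behind, the electronic energy at B3LYP-D3(BJ)/def2-SVP in the gas phase has come to 7.7 kcal/mol above the minimum at the reactant end of the path; H7-O2 measures 0.99 Å (bond order 0.79), H7-C7 measures 1.93 Å (0.08), S9-S6 measures 2.90 Å (0.15). For the whole step the calculation gives a 6.7 kcal/mol reaction energy at B3LYP-D3(BJ)/def2-SVP in the gas phase, in electronic energy, between the minima at the two ends of the path. The def2-SVP basis is too small for the bonds of oxidised sulfur. With the geometries unchanged, a better level, ωB97M-V/def2-TZVP, gives this step a reaction energy of +15.6 kcal/mol.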